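Student: How much does the barrier of this ring opening move when I change the level of theory?

Tutor: Let us begin with the step itself, `O[C@@H:4]1[C@@H:7]2[O:9]C[C@@H:1]21>>O/[CH:4]=[CH:1]\C[O+:9]=[CH-:7]`. In the reactant `O[C@@H:4]1[C@@H:7]2[O:9]C[C@@H:1]21` three carbon atoms, C1, C4 and C7, make up a three-membered ring. C4 carries a hydroxyl group. C7 is bonded to the ring oxygen O9, and O9 is linked through a methylene group back to C1, so a four-membered ether ring shares the C1-C7 edge with the small carbon ring. C7 is therefore held by three ring bonds: to C1, to C4 and to O9.

Now look at the product `O/[CH:4]=[CH:1]\C[O+:9]=[CH-:7]`. It is an open chain. C4-C7 breaks and C1-C7 breaks, so C7 keeps only O9 as a heavy-atom neighbour. C4-C1 rises to a double bond, with the hydroxyl group still on C4, and O9-C7 rises to a double bond, drawn with a positive formal charge on O9 and a negative one on C7. At the saddle point the reacting atoms form a ring of three atoms.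

How high is the climb to that saddle point, and what does each level say about it? A convention comes before any energy: barriers are counted from the minimum at the reactant end of the path; unless something else is named they are given in electronic energy, in the gas phase, at B3LYP-D3(BJ)/def2-SVP. The saddle point and the minima on both sides were optimised at that level, and each other level is a single point on those geometries.

For the climb itself, the calculation gives that the barrier in electronic energy above the minimum at the reactant end of the path in the gas phase, always with the saddle point and the minima on both sides as optimised at B3LYP-D3(BJ)/def2-SVP, comes to 56.0 kcal/mol at B3LYP-D3(BJ)/def2-SVP, 57.2 kcal/mol at B3LYP/def2-SVP, 59.7 kcal/mol at M06-2X/def2-TZVP and 57.7 kcal/mol at ωB97M-V/def2-TZVP.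

What about the energy of the open chain against the bicycle? At the geometry's own level the calculation gives a reaction energy of 29.8 kcal/mol in electronic energy between the minima at the two ends of the path at B3LYP-D3(BJ)/def2-SVP in the gas phase. With the dispersion term left out it gives a reaction energy of 29.7 kcal/mol in electronic energy between the minima at the two ends of the path at B3LYP/def2-SVP//B3LYP-D3(BJ)/def2-SVP in the gas phase. Next comes a reaction energy of 36.0 kcal/mol in electronic energy between the minima at the two ends of the path at M06-2X/def2-TZVP//B3LYP-D3(BJ)/def2-SVP in the gas phase. The fourth value is a reaction energy of 34.0 kcal/mol in electronic energy between the minima at the two ends of the path at ωB97M-V/def2-TZVP//B3LYP-D3(BJ)/def2-SVP in the gas phase.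

Now your actual question, the shifts of the barrier, in the same order of levels. As for the dispersion term, at B3LYP-D3(BJ)/def2-SVP, in electronic energy, the D3(BJ) dispersion term lowers the barrier, counted from the minimum at the reactant end of the path, by 1.1 kcal/mol. For the next level, going from B3LYP-D3(BJ)/def2-SVP to M06-2X/def2-TZVP//B3LYP-D3(BJ)/def2-SVP, in electronic energy in the gas phase, raises the barrier, counted from the minimum at the reactant end of the path, by 3.7 kcal/mol. Finally, going from B3LYP-D3(BJ)/def2-SVP to ωB97M-V/def2-TZVP//B3LYP-D3(BJ)/def2-SVP, in electronic energy in the gas phase, raises the barrier, counted from the minimum at the reactant end of the path, by 1.6 kcal/mol.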